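`CO[C:3]([CH:7]=[CH2:1])=[CH2:2].O=C/[CH:5]=[CH:6]/Cl`

Student: How high is the barrier when these two molecules close a ring, and what does the transition state look like?

Tutor: Let me begin with what a forecaster thought on seeing only the drawn structures. The forecaster pictured a cycloaddition passing through a single transition state with unequal forming bonds. It reasoned that the methoxy group would make one molecule the electron-rich side, and that the aldehyde group would make the other the electron-poor side. The forecaster judged C2 to be the most nucleophilic terminus, since it stands next to the carbon that bears the methoxy group. It reasoned that joining C2 to C5, the carbon next to the aldehyde group, should be the less favourable pairing of termini, since it thought C6 the more electrophilic carbon. The forecaster therefore expected a barrier somewhat above that of a well-matched pair. On the lengths, the forecaster argued that the polarisation by the methoxy group would be the larger effect and that the chlorine on C6 would push C1 away. It therefore expected C2-C5 to be the more advanced bond and C1-C6 the longer one. The forecaster thought that both forming bonds would still be beyond their final lengths, and it concluded that the transition state would be central.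

Now the structures themselves, and then the calculation. To fix the names, partner A is `[CH2:1]=[CH:7][C:3](=[CH2:2])OC`, which bears C1, C2, C3 and C7, and partner B is `O=C/[CH:5]=[CH:6]/Cl`, which bears C5 and C6. As drawn, two bonds form, C1-C6 and C2-C5, and the product holds a six-membered ring. In the drawing C1-C7 drops to a single bond, C3-C2 drops to a single bond, C6-C5 drops to a single bond, and C7-C3 rises to a double bond. At the saddle point the reacting atoms form a ring of six atoms, in the endo arrangement.

Take the bond to the chlorine-bearing carbon to start with. The optimised saddle point has C1-C6 at 2.05 Å at the transition state. The forecast of 2.40 Å for C1-C6 came out 0.35 Å too long. The other new bond, in the same structure, appears as C2-C5 at 2.43 Å. For this length, the forecast of 2.20 Å for C2-C5 came out 0.23 Å too short.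

How far have the two bonds come? A word on the terms is needed here: by bond order is meant the Wiberg bond order in the IAO basis, by charge the IAO charge, at B3LYP-D3(BJ)/def2-SVP. Bond by bond, C1-C6 has covered 47% of the way to its product bond order at the transition state, and C2-C5 has covered 27% of the way to its product bond order. For the pair, on average the two forming bonds stand at 37% of their change in bond order. On the position of the saddle point along the path, the blind forecast that the transition state would be central does not hold: the saddle point is early.

That leaves the height of the climb. The convention comes in one sentence: what follows is electronic energy at ωB97M-V/def2-TZVP on geometries from B3LYP-D3(BJ)/def2-SVP in the gas phase wherever nothing else is named, with each barrier counted from the separated molecules. The calculation arrives at a 19.7 kcal/mol barrier in electronic energy above the separated molecules at ωB97M-V/def2-TZVP//B3LYP-D3(BJ)/def2-SVP in the gas phase. Regarding that energy, the blind forecast of 18.5 kcal/mol for the barrier in electronic energy above the separated molecules at ωB97M-V/def2-TZVP//B3LYP-D3(BJ)/def2-SVP in the gas phase came out 1.2 kcal/mol too low, which counts as a hit.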